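How high is the barrier of the step `[CH2:7]=[N+:1]=[N-:2].C1CC[C:4](C2CC2)=[CH:8]C1>>C1CC[C@@:4]2(C3CC3)[CH2:7][N:1]=[N:2][C@H:8]2C1`, and what does its transition state look like?

On first sight of these structures the forecaster thought the two molecules a poor electronic match. The step drawn here, read from left to right, is a 1,3-dipolar cycloaddition of a diazo compound to an alkene. Here partner A is `[CH2:7]=[N+:1]=[N-:2]`, which bears N1, N2 and C7, and partner B is `[CH:8]1=[C:4](C2CC2)CCCC1`, which bears C4 and C8.

The drawing can be read atom by atom. In partner A the chain runs from C7 through N1 to N2, with a formal plus charge on N1 and a formal minus charge on N2. Partner B is a six-membered ring with a double bond between C4 and C8. C4 carries the cyclopropyl group, and C8 carries one hydrogen. Two bonds form, C7-C4 and N2-C8, and they close a five-membered ring of C7, N1, N2, C8 and C4. That new ring shares C4 and C8 with the six-membered ring. C4-C8 drops to a single bond, C7-N1 drops to a single bond, and the product as drawn carries no formal charges.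

The forecaster pictured partner B as electron-rich. It reasoned that the alkyl groups would raise the empty orbital of partner B, and it concluded that the flow of electrons out of partner A would gain little from that orbital. The forecaster inferred that the strong new bonds would have to carry the reaction, and it based its barrier on that argument. The forecaster expected bonding at C4 to be impeded, since C4 bears the ring and the cyclopropyl group. It reasoned that the cyclopropyl group would also stabilise positive character at C4. The forecaster concluded that C7-C4 should be the longer of the two forming bonds, and that N2-C8 should be the more advanced. It judged the step exothermic because two sigma bonds would replace two pi bonds, so the transition state should sit early.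

The calculation locates a saddle point with a single imaginary frequency of 480i cm-1, and the reacting atoms form a ring of five atoms there. The path runs in one stage. Within the imaginary mode, C7-C4 makes up 64% of the stretching of the two forming bonds in the imaginary mode, and N2-C8 makes up 36% of the stretching of the two forming bonds in the imaginary mode.

The optimised structure gives the new carbon-carbon bond as C7-C4 measuring 1.54 Å at the product end of the path and C7-C4 measuring 2.20 Å at the transition state. The forecast of 2.40 Å for C7-C4 was 0.20 Å too long. The new nitrogen-carbon bond appears as N2-C8 measuring 1.49 Å at the product end of the path and N2-C8 measuring 2.29 Å at the transition state. The forecast of 2.20 Å for N2-C8 was 0.09 Å too short, which counts as a hit.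

How far has the bonding changed at this point? By bond order is meant the Wiberg bond order in the IAO basis, by charge the IAO charge, at B3LYP-D3(BJ)/def2-SVP. The two new bonds carry a bond order of 0.37 for C7-C4 at the transition state and a bond order of 0.31 for N2-C8. Other bonds of the ring stand at a bond order of 1.28 for C7-N1, a bond order of 1.50 for C4-C8 and a bond order of 2.27 for N1-N2. C7-C4 has made 38% of its change in bond order, and N2-C8 has made 32% of its change in bond order. The forecast that C7-C4 would be the longer forming bond and N2-C8 the more advanced does not hold. The saddle point also has a synchronicity of 0.92 at the transition state. The two forming bonds have made 35% of their change in bond order on average at the transition state. The blind forecast that the transition state would be early holds: the transition state is early.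

That leaves the energy. What follows is electronic energy with zero-point energy at ωB97M-V/def2-TZVP on geometries from B3LYP-D3(BJ)/def2-SVP in the gas phase, with each barrier counted from the separated molecules, wherever nothing else is named. The overall step comes out with a reaction energy of -31.3 kcal/mol between the separate, relaxed molecules of the two sides, in electronic energy with zero-point energy at ωB97M-V/def2-TZVP//B3LYP-D3(BJ)/def2-SVP in the gas phase. The climb can be split between the two reactants and their contact. The 21.8 kcal/mol of electronic energy to distort partner A, the 10.6 kcal/mol of electronic energy to distort partner B and the electronic interaction energy of -15.4 kcal/mol between them add up to the barrier of 17.0 kcal/mol in electronic energy above the separated molecules at B3LYP-D3(BJ)/def2-SVP in the gas phase. The height asked for in the question is a barrier that comes to 22.8 kcal/mol above the separated molecules, in electronic energy with zero-point energy at ωB97M-V/def2-TZVP//B3LYP-D3(BJ)/def2-SVP in the gas phase. The blind forecast of 20.0 kcal/mol for the barrier in electronic energy with zero-point energy above the separated molecules at ωB97M-V/def2-TZVP//B3LYP-D3(BJ)/def2-SVP in the gas phase was 2.8 kcal/mol too low.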